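The question is how high the barrier stands, and what the transition state looks like, in the step `[H]/[N:6]=[CH:2]\C.[H]/[N:8]=[CH:7]/N>>C[C@@H:2]1[NH:6][C@@H:7](N)[NH:8]1`.

The forecaster could see the structures, the bonds that change, the level of theory and the medium; it could see no number of the calculation. In the names used here, partner A is `[H]/[N:6]=[CH:2]\C`, which bears C2 and N6, and partner B is `[H]/[N:8]=[CH:7]/N`, which bears C7 and N8. In partner A, C2 is double-bonded to N6 and carries the methyl group. In partner B, C7 is double-bonded to N8 and carries the amino group. Two bonds form, C2-N8 and N6-C7, and C2-N6 and C7-N8 each drop to a single bond, so a four-membered ring closes on C2, N6, C7 and N8.

The forecaster reasoned that a synchronous face-to-face union of two such double bonds would be orbitally disfavoured. It expected the polarity of the partners to decide which new bond would lead. The amino group on C7 should push electron density onto N8, and that nitrogen should be the most nucleophilic atom of the pair. The forecaster judged that C2 would be the most electrophilic carbon, with only a weakly donating methyl group beside it. N8 would therefore attack C2, and N6 would then close onto C7. At the transition state C2-N8 was expected to be well developed, while N6-C7 was expected to be still open. The forecaster argued that the forbidden-type closure would be paid for by charge separation. It reasoned that the amino group should help by stabilising the positive charge. The forecaster concluded that the transition state would be central because one bond would be largely made and the other would be still loose.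

The answer begins with the geometry. In the calculation, along the path the bonds change in one stage. The closed ring has C2-N8 measuring 1.47 Å at the product end of the path and N6-C7 measuring 1.49 Å. The optimised saddle structure has C2-N8 measuring 1.82 Å at the transition state. The forecast of 1.72 Å for C2-N8 came out 0.10 Å too short, which counts as a hit. The second new bond appears with N6-C7 measuring 2.15 Å. The forecast of 2.30 Å for N6-C7 came out 0.15 Å too long, which counts as a hit.

To see how far each bond has come, bond orders are Wiberg bond orders in the IAO basis and charges are IAO charges, at B3LYP-D3(BJ)/def2-SVP. The two new bonds carry C2-N8 with a bond order of 0.52 at the transition state and N6-C7 with a bond order of 0.28. The two drawn double bonds carry C2-N6 with a bond order of 1.32 and C7-N8 with a bond order of 1.23. Expressed as progress, C2-N8 stands at 52% of its change in bond order, and N6-C7 stands at 30% of its change in bond order. Over both new bonds, the two forming bonds have made 41% of their change in bond order on average. The blind forecast that the transition state would be central holds: the saddle point is central.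

The charges on the two nitrogen atoms come next. N6 carries -0.41 e on N6 at the reactant end of the path and -0.67 e on N6 at the transition state. N8 carries -0.54 e on N8 at the reactant end of the path and -0.55 e on N8 at the transition state. Counted over whole molecules, partner A has taken up 0.21 e of charge at the transition state, and partner B has given up 0.21 e of charge at the transition state. For the frontier orbitals of the two molecules, the gap from the HOMO of partner A to the LUMO of partner B at B3LYP-D3(BJ)/def2-SVP, 8.1 eV, is larger than the gap from the HOMO of partner B to the LUMO of partner A at B3LYP-D3(BJ)/def2-SVP, 6.4 eV.

Now the energies: what follows is electronic energy at M06-2X/def2-TZVP on geometries from B3LYP-D3(BJ)/def2-SVP in the gas phase wherever nothing else is named, with each barrier counted from the complex of the two partners. Each molecule pays for taking up its shape at the saddle point, and the electronic distortion energy of partner A at B3LYP-D3(BJ)/def2-SVP in the gas phase, 15.9 kcal/mol, is larger than that of partner B, 9.1 kcal/mol. Next comes an electronic interaction energy of 22.4 kcal/mol between the two distorted partners at the transition state at B3LYP-D3(BJ)/def2-SVP in the gas phase. The step as a whole has a reaction energy in electronic energy between the minima at the two ends of the path at M06-2X/def2-TZVP//B3LYP-D3(BJ)/def2-SVP in the gas phase that comes to 6.4 kcal/mol. A first figure for the climb is a barrier of 47.3 kcal/mol in electronic energy above the separated molecules at B3LYP-D3(BJ)/def2-SVP in the gas phase. The figure the question asks for is a barrier of 56.7 kcal/mol in electronic energy above the complex of the two partners at M06-2X/def2-TZVP//B3LYP-D3(BJ)/def2-SVP in the gas phase. The blind forecast of 32.0 kcal/mol for the barrier in electronic energy above the complex of the two partners at M06-2X/def2-TZVP//B3LYP-D3(BJ)/def2-SVP in the gas phase came out 24.7 kcal/mol too low.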